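Bonds to make and break, read off `C=[C:3](C)[O:8][CH2:9][NH2:5]>>[O:8]=[CH2:9].C=[C:3](C)[NH2:5]`: C3-N5 forms, C3-O8 and C9-N5 break, and C9-O8 rises to a double bond. This step is classed by the bonds that change in it: a carbon-nitrogen bond forms, a carbon-nitrogen bond breaks, a carbon-oxygen bond breaks and a carbon-oxygen single bond becomes a double bond; the other members are steps that start from one molecule, taken from two public data sets and computed anew, that share this pattern. Membership goes by the changing bonds and by which of them share an atom, not by what else the molecule bears; the largest member has 10 non-hydrogen atoms.

The reactant `C=[C:3](C)[O:8][CH2:9][NH2:5]` is a single open chain, an enol ether whose oxygen carries an aminomethyl group. C3 is the inner alkene carbon: it holds a terminal methylene through its double bond, a methyl group, and O8. O8 is the bridge between C3 and C9, and it bears no hydrogen. C9 is a methylene carbon with two heteroatoms on it, O8 and N5. N5 is a primary amino nitrogen with two hydrogens. No atom in the drawing carries a formal charge. The chain reads C3, O8, C9, N5, and the two atoms at the ends of that stretch are the ones that become bonded: at the saddle point C3, O8, C9 and N5 form a ring of four atoms. One molecule gives two. New on the product side are formaldehyde `[CH2:9]=[O:8]`, where C9 is now a carbonyl carbon, and the enamine `C=[C:3](C)[NH2:5]`, where C3 bears N5 as its amino group in the spot O8 held.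

Gas phase, electronic energies, barriers from the minimum at the reactant end of the path; the geometries come from B3LYP-D3(BJ)/def2-SVP. Between B3LYP/def2-SVP and B3LYP-D3(BJ)/def2-SVP this step's barrier moves by -0.7 kcal/mol: from 60.2 kcal/mol to 59.5 kcal/mol. The 128 steps of its class computed alike show -0.9 kcal/mol in the median for that change, eight of ten between -2.0 kcal/mol and -0.4 kcal/mol: this step lies inside that span. The class's median move, -0.9 kcal/mol, is smaller than the allowance, so it is the allowance that counts; take the barrier at B3LYP/def2-SVP of a next step computed alike and add the median of its class; the barrier at B3LYP-D3(BJ)/def2-SVP should lie within 1.1 kcal/mol of that: of the steps counted, eight of ten or more bear that out. Left as it stands, this step's 60.2 kcal/mol at B3LYP/def2-SVP lies 0.7 kcal/mol from its barrier at B3LYP-D3(BJ)/def2-SVP; once the median is added the distance is 0.2 kcal/mol (the sum: 59.3 kcal/mol): within the allowance. This step is itself among the 128 steps counted.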